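How high is the barrier for `COC[C@@H:4](C)[CH2:7][O:9][CH:2]=[O:3]>>COC[C:4](C)=[CH2:7].[O:9]=[CH:2][OH:3]`, and what does its transition state look like?

To the forecaster, O3 should pull H4 off C4 as C7-O9 breaks, in a ring running through C4, C7, O9, C2, O3 and H4.

As drawn, from left to right, this step is an ester pyrolysis (syn elimination of an acid from a carboxylic or carbonic ester).

Let us read the drawing together before going on. C4 carries H4, a methyl group, a methoxymethyl group and C7. C7 is a methylene carbon joined to the ester oxygen O9. On the right-hand side C4 and C7 share a double bond, the former H4 sits on O3, and the double bond of the ester group now runs from C2 to O9. Two bonds break, H4-C4 and C7-O9, and one forms, H4-O3.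

The forecaster reasoned that H4 would leave a tertiary centre with ease, and it argued that the new double bond at C4 would gain from the groups there. It thought the methoxymethyl group should pull on electrons by induction and partly undo the benefit of the methyl. The forecaster judged that the groups on C4 should still lower the barrier overall. It expected no extra help at C7, a primary carbon. From these points the forecaster judged what the barrier would be. It expected C7-O9 to be stretched well past its equilibrium length at the transition state. It expected H4-O3 to be still fairly long there. The forecaster concluded that the transition state would be central.

Now for the calculation. Energies are given in electronic energy at ωB97M-V/def2-TZVP//B3LYP-D3(BJ)/def2-SVP in the gas phase, unless something else is named, and a barrier is counted from the reactant at its lowest located minimum. Between the two sides of the equation lies a 16.3 kcal/mol reaction energy in electronic energy between the separate, relaxed molecules of the two sides at ωB97M-V/def2-TZVP//B3LYP-D3(BJ)/def2-SVP in the gas phase. The path runs in one stage. The climb to the transition state comes out as a 53.9 kcal/mol barrier in electronic energy above the reactant at its lowest located minimum at ωB97M-V/def2-TZVP//B3LYP-D3(BJ)/def2-SVP in the gas phase. The blind forecast of 45.0 kcal/mol for the barrier in electronic energy above the reactant at its lowest located minimum at ωB97M-V/def2-TZVP//B3LYP-D3(BJ)/def2-SVP in the gas phase came out 8.9 kcal/mol too low.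

Next, look at the atoms of the ring, one bond at a time. For the carbon-oxygen bond the optimised structures show C7-O9 at 1.44 Å at the reactant end of the path and C7-O9 at 2.02 Å at the transition state. The forecast of 2.05 Å for C7-O9 came out 0.03 Å too long, which counts as a hit.

Turn now to the new partner of the hydrogen. The path shows H4-O3 at 0.98 Å at the product end of the path and H4-O3 at 1.33 Å at the transition state. The forecast of 1.32 Å for H4-O3 came out 0.01 Å too short, which counts as a hit.

The bond that the hydrogen leaves deserves a look too. The path has H4-C4 at 1.10 Å at the reactant end of the path and H4-C4 at 1.30 Å at the transition state.

Now ask how far each bond has come. Here the bond orders are of Wiberg's kind, in the IAO basis and the charges are IAO charges, at B3LYP-D3(BJ)/def2-SVP. The three bonds that form or break carry an H4-O3 bond order of 0.35 at the transition state, an H4-C4 bond order of 0.46 and a C7-O9 bond order of 0.36. The other ring bonds carry a C4-C7 bond order of 1.33, an O9-C2 bond order of 1.50 and a C2-O3 bond order of 1.45.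

Charges come next, each beside its starting value. On the moving hydrogen the path has H4 with a charge of 0.13 e at the reactant end of the path and H4 with a charge of 0.28 e at the transition state. On the ester oxygen it has O9 with a charge of -0.33 e at the reactant end of the path and O9 with a charge of -0.46 e at the transition state.

What share of the change do those bond orders represent? H4-O3 has covered 44% of the way to its product bond order; H4-C4 has covered 52% of the way to its product bond order; C7-O9 has covered 61% of the way to its product bond order. The three forming and breaking bonds have made 52% of their change in bond order on average. As for the look of the transition state, the blind forecast that the transition state would be central holds: this is a central transition state.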